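In `C[C@H]1[C@H]([N+](=O)[O-])[C@@H:5]2[CH:7]=[N:4][C@H:8]1[N:9]=[N:2]2>>C[C@H]1[C@H]([N+](=O)[O-])[CH:5]=[CH:7][N:4]=[CH:8]1.[N:2]#[N:9]`, what becomes of the bonds C5-N2 and N9-C8, and what margin does this step give for a further step of its class?

The step drawn here, read from left to right, is a retro-Diels-Alder loss of dinitrogen from the bicyclic adduct of an azine and an alkene.

C5-N2 and N9-C8 are the two bonds that break, and no bond forms between atoms that were apart. The reactant `C[C@@H]1[C@H:8]2[N:4]=[CH:7][C@H:5]([N:2]=[N:9]2)[C@H]1[N+](=O)[O-]` is a bicycle with C5 and C8 as its bridgeheads, each carrying one hydrogen. Three two-atom bridges join them, and any two of the bridges make a six-membered ring. One bridge is C7 and N4, drawn with a double bond between them, with C7 on C5 and N4 on C8. A second is N2 and N9, also drawn with a double bond, with N2 on C5 and N9 on C8. The third is a pair of saturated carbons: the one on C5 bears a nitro group, and the one on C8 bears a methyl group. Two molecules stand on the product side. `[N:2]#[N:9]` is dinitrogen, made of N2 and N9, and N2-N9 rises to a triple bond. `C[C@@H]1[CH:8]=[N:4][CH:7]=[CH:5][C@H]1[N+](=O)[O-]` is a six-membered ring of five carbons and N4. In it C5-C7 rises to a double bond, N4-C7 drops to a single bond, and C8-N4 rises to a double bond.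

A reaction energy is the difference between the separate, relaxed molecules of the two sides; the energies are electronic, in the gas phase; both levels are run on one set of geometries, from B3LYP-D3(BJ)/def2-SVP. This step's reaction energy is -36.7 kcal/mol at B3LYP/def2-SVP and -31.2 kcal/mol at B3LYP-D3(BJ)/def2-SVP; the shift is +5.5 kcal/mol. Among the 538 steps counted for this class, the median shift is +5.4 kcal/mol, with eight of ten between +4.8 kcal/mol and +5.9 kcal/mol; this step, one of those counted, lies inside that span. For a further step of this class, add 5.4 kcal/mol to its reaction energy at B3LYP/def2-SVP to estimate the one at B3LYP-D3(BJ)/def2-SVP, usually to within 0.6 kcal/mol (how far that span reaches from its median); that margin is on the change of level alone. On this step: -36.7 kcal/mol plus 5.4 kcal/mol gives -31.3 kcal/mol, against -31.2 kcal/mol at B3LYP-D3(BJ)/def2-SVP; the two values lie 0.1 kcal/mol apart, inside the margin.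

How often such an estimate holds was counted on some computed cases of the class; for further cases it may hold less often.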